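Start at the reactant end of the path, with the ring as drawn: seven members, one of them a sulfur atom carrying two oxygens. The whole step as drawn is `C[C:9]1=[CH:8][CH2:7][S:6](=O)(=O)[CH2:5][CH:2]=[C:4]1C=O>>C/[C:9]([CH:8]=[CH2:7])=[C:4](\C=O)[CH:2]=[CH2:5].O=[S:6]=O`. As drawn, from left to right, this step is a cheletropic loss of sulfur dioxide from a 2,7-dihydrothiepine 1,1-dioxide to a hexa-1,3,5-triene whose middle double bond is cis along the chain. In the triene that forms, the chain runs cis through the middle double bond, so the two other groups on that bond, one of them a methyl group, stand cis to each other; whether the bond is labelled E or Z depends only on the priority ranks of its groups.

Go round the ring from the sulfur. S6 is bonded to two methylene carbons, C7 and C5. C7 is joined to C8, and C8 carries a double bond to C9, which bears a methyl group. C5 is joined to C2, and C2 carries a double bond to C4, which bears an aldehyde group. C4 and C9 sit side by side in the ring.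

Now read across to the other side of the arrow. Two bonds break, C7-S6 and C5-S6, and the sulfur leaves with its two oxygens. C7-C8, C2-C5 and C9-C4 each rise to a double bond. C8-C9 and C4-C2 each drop to a single bond. For anyone planning to make this triene, what the drawing leaves open is how high the climb is and where along it the transition state lies.

For the numbers, read every energy as electronic energy at B3LYP-D3(BJ)/def2-SVP in the gas phase unless the sentence names something else, and every barrier as measured from the minimum at the reactant end of the path. Also, the bond orders are of Wiberg's kind, in the IAO basis.

Look at S6 and its two neighbours, C7 and C5. In the calculation, 2% into the stretch of the path in which the bonds change, the electronic energy at B3LYP-D3(BJ)/def2-SVP in the gas phase stands at 5.6 kcal/mol above the minimum at the reactant end of the path; C7-S6 is 1.93 Å long (bond order 0.67), C5-S6 is 1.87 Å long (0.69). The path has a single stage.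

Where does the transition state lie? The transition state comes at 50% of the stretch of the path in which the bonds change. How long are C7-S6 and C5-S6 at that place? Along the computed path, 50% into the stretch of the path in which the bonds change, the electronic energy at B3LYP-D3(BJ)/def2-SVP in the gas phase stands at 22.3 kcal/mol above the minimum at the reactant end of the path; C7-S6 is 2.51 Å long (bond order 0.19), C5-S6 is 2.33 Å long (0.28). How far have the two breaking bonds come at the transition state, counted by bond order? At the transition state the two breaking bonds stand, on average, at 69% of their change in bond order; under 40% counts as early and over 60% as late, so it is late; the per cent of the stretch measures something else, the place on the way.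

How high is the barrier? The climb comes out as a barrier of 22.3 kcal/mol at B3LYP-D3(BJ)/def2-SVP in the gas phase, in electronic energy, above the minimum at the reactant end of the path. Beside it stands a barrier of 39.5 kcal/mol at ωB97M-V/def2-TZVP//B3LYP-D3(BJ)/def2-SVP in the gas phase, in electronic energy, above the minimum at the reactant end of the path.

Then look again at S6, C7 and C5. On the same computed path, 75% into the stretch of the path in which the bonds change, the electronic energy at B3LYP-D3(BJ)/def2-SVP in the gas phase stands at 20.6 kcal/mol above the minimum at the reactant end of the path; C7-S6 is 2.77 Å long (bond order 0.07), C5-S6 is 2.60 Å long (0.13). The point at 75% of that stretch is not the path's end: its energy stands 4.3 kcal/mol above the minimum at the product end of the path. The step as drawn carries a reaction energy of 16.3 kcal/mol at B3LYP-D3(BJ)/def2-SVP in the gas phase, in electronic energy, between the minima at the two ends of the path. Oxidised sulfur needs a larger basis than def2-SVP. On the same geometries the more reliable ωB97M-V/def2-TZVP gives this step a reaction energy of +26.8 kcal/mol.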